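`Fc1ccccc1[C:9]([CH2:2][O:1][CH:7]=[CH2:4])=[CH2:3]`

A: One bond forms in this step, C4-C3, and one breaks, O1-C2. In the same step C7-O1 rises to a double bond, C4-C7 drops to a single bond, C2-C9 rises to a double bond and C9-C3 drops to a single bond.

B: The reacting ring is then O1, C2, C9, C3, C4 and C7, six atoms. What differs between the two reactions?

A: One group, the one on C9. It is a 2-fluorophenyl group in `[CH2:4]=[CH:7][O:1][CH2:2][C:9](=[CH2:3])c1ccccc1F` and a hydroxymethyl group in `C=COCC(=C)CO`. The rest of the two molecules is identical.

B: Where does that put the group relative to the reacting atoms?

A: Directly on one of them. C9 is bonded to C2 and to C3, and it forms and breaks no bond of its own, yet both of its bonds inside the ring change order.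

B: Then the questions are plain. Does a new group on C9 alter the barrier, and by how much? Does it reach O1-C2 and C4-C3 alike?

A: Take the barrier to begin with. Energies are given in electronic energy at ωB97M-V/def2-TZVP//B3LYP-D3(BJ)/def2-SVP in the gas phase, unless something else is named, and a barrier is counted from the reactant at its lowest located minimum. In the calculation, from the hydroxymethyl member to the 2-fluorophenyl member the barrier in electronic energy above the reactant at its lowest located minimum at ωB97M-V/def2-TZVP//B3LYP-D3(BJ)/def2-SVP in the gas phase goes down by 2.1 kcal/mol, from 36.8 kcal/mol to 34.7 kcal/mol.

B: Now the transition states. By bond order is meant the Wiberg bond order in the IAO basis, by charge the IAO charge, at B3LYP-D3(BJ)/def2-SVP. What shape does the ring take in each member?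

A: The optimised structures have a boat for the 2-fluorophenyl member and a boat for the hydroxymethyl member.

B: C2 and C3 are the two neighbours of C9. Which of the two bonds at those atoms has come further in each member?

A: At the transition state of the hydroxymethyl member, C4-C3 is less advanced than O1-C2. Turning to the aryl case, at the transition state of the 2-fluorophenyl member, C4-C3 is less advanced than O1-C2.

B: And member against member, for those bonds and for the charges on the reacting atoms?

A: The two members are about the same in the share of its change in bond order that C4-C3 has made, the share of its change in bond order that O1-C2 has made, the charge on C4, the charge on O1, the charge on C2 and the charge on C3, all at the transition state.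

B: Where on the path do the saddle points stand?

A: The transition state is central in both members.

B: Where does the step end? C7 now carries the aldehyde oxygen, and C2 is a methylene end on C9.

A: Those are `C=C(CCC=O)c1ccccc1F` and `C=C(CO)CCC=O`. As computed, the reaction energy in electronic energy between the separate, relaxed molecules of the two sides at ωB97M-V/def2-TZVP//B3LYP-D3(BJ)/def2-SVP in the gas phase for the hydroxymethyl member, -19.1 kcal/mol, and that for the 2-fluorophenyl member, -18.3 kcal/mol, are about the same.

B: And the two barriers at the level of the geometry optimisation?

A: The calculation has it that the barrier in electronic energy above the reactant at its lowest located minimum at B3LYP-D3(BJ)/def2-SVP in the gas phase for the hydroxymethyl member, 30.5 kcal/mol, is higher than that for the 2-fluorophenyl member, 29.2 kcal/mol.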